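The bonds to be made and broken in this step run between the labelled atoms of `FC(F)(F)[C:7]([CH:10]=[C:6]=[O:8])=[O:4].FC(F)(F)[C:1]#[CH:3]>>FC(F)(F)[c:7]1[cH:10][c:6](=[O:8])[c:1](C(F)(F)F)[cH:3][o:4]1`. As drawn, from left to right, this step is a [4+2] cycloaddition of an alpha-oxoketene with an alkyne to a 4H-pyran-4-one. Two bonds are made, O4-C3 and C6-C1, and no bond is broken outright; the remaining changes between the drawn structures are changes of bond order within each molecule.

The alpha-oxoketene supplies an open chain of four atoms, O4, C7, C10 and C6. O4 is the carbonyl oxygen on C7, and C7 also bears a trifluoromethyl group. C10 bears one hydrogen and stands between C7 and the ketene carbon C6. C6 bears no group beyond its double bond to the oxygen O8. The alkyne supplies two atoms joined by a triple bond: C3 bears one hydrogen, and C1 bears the second trifluoromethyl group.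

At one end of the chain, the new bond O4-C3 forms, joining the carbonyl oxygen to the hydrogen-bearing alkyne carbon. At the other end, the new bond C6-C1 forms, joining the ketene carbon to the alkyne carbon that bears the trifluoromethyl group. Within the chain, O4-C7 drops to a single bond, C10-C6 drops to a single bond, and C7-C10 rises to a double bond. In the former alkyne, C3-C1 drops to a double bond.

New in the product is a six-membered ring with O4 as its one ring oxygen and O8 as a carbonyl oxygen outside the ring on C6. The trifluoromethyl groups on C7 and C1 have two ring atoms between them on either path round the ring.

Counted from the separated molecules; in this class two molecules meet at the saddle point; all at B3LYP-D3(BJ)/def2-SVP in the gas phase, the geometries and harmonic frequencies too. Added here is the change in zero-point energy, the energy that a molecule's vibrations keep even at absolute zero. 13.6 kcal/mol in electronic energy, 14.5 kcal/mol with zero-point energy: a correction of +0.9 kcal/mol. 239 reactions of the class are counted: their median correction is +1.0 kcal/mol, and four of five run from +0.7 kcal/mol to +1.3 kcal/mol. Among these reactions a correction of +1.0 kcal/mol brought the electronic barrier to the one with zero-point energy, within a margin of 0.3 kcal/mol, in at least four cases in five. This reaction's own sum, 14.6 kcal/mol, misses the computed 14.5 kcal/mol by 0.1 kcal/mol: inside the margin. On the same geometries the more reliable ωB97M-V/def2-TZVP gives this step an electronic barrier of 21.3 kcal/mol.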